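`C[Se][C@@H:8]1[O:9][O:3][O:1][CH2:5]1`

Start with the drawing: a methylseleno group and one hydrogen sit on C8, two hydrogens sit on C5, and these two carbons are bonded to each other in `C[Se][C@@H:8]1[O:9][O:3][O:1][CH2:5]1>>[O:1]=[CH2:5].C[Se]/[CH:8]=[O+:9]\[O-:3]`. The step drawn here, read from left to right, is a cycloreversion of a primary ozonide to a carbonyl oxide and a carbonyl compound. The reactant is a five-membered ring of two carbons and three oxygens, with the chain O9, O3, O1 running from C8 to C5, and C8 is a stereocentre. The C8-C5 bond breaks and the O3-O1 bond breaks. The O1-C5 bond rises to a double bond, which gives formaldehyde. The C8-O9 bond rises to a double bond in the second product, where O9 carries a formal plus charge and the end oxygen O3 a formal minus charge. The drawing places O3 cis to the selenium across that double bond. No structure was relaxed in a solvent model: each such model acts on the gas-phase geometries as they are; each barrier stands above the reactant at its lowest located minimum; barriers are told in electronic energy, at B3LYP-D3(BJ)/def2-SVP. From the gas phase to a conductor-like polarizable continuum model of acetonitrile this step's barrier goes from 19.2 kcal/mol to 15.2 kcal/mol; that makes a shift of -4.0 kcal/mol. In the class as counted, 32 steps, the shift of the barrier has -3.1 kcal/mol as its median and -3.6 kcal/mol to -2.4 kcal/mol as the span of eight in ten; this step belongs to those counted and lies below that span. Turning to a further step of this class, the estimate of the barrier in the conductor-like model of acetonitrile is the value in the gas phase less 3.1 kcal/mol, in most cases within 0.7 kcal/mol (so far does the span reach from its median); the margin takes up the spread of the shift: how near a continuum model comes to a real solvent is another matter. On the present step 19.2 kcal/mol less 3.1 kcal/mol comes out at 16.1 kcal/mol, and the calculation in the conductor-like model of acetonitrile has 15.2 kcal/mol; the two lie 0.9 kcal/mol apart, outside the margin; with nothing taken off the gap would be 4.0 kcal/mol.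

How often such an estimate holds was counted on some computed cases of the class; for further cases it may hold less often.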